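What happens to the barrier when the trimethylsilyl group on the azide is swapped for a 3-methoxyphenyl group?

Good question, and the drawing is the place to begin. Here is the trimethylsilyl member, azide plus enal on the left and the ring on the right: `C[Si](C)(C)[N:4]=[N+:2]=[N-:6].C/[CH:9]=[CH:7]\C=O>>C[Si](C)(C)[N:4]1[N:2]=[N:6][C@@H:7](C=O)[C@H:9]1C`. Its silicon stands directly on N4, and the other member has a ring carbon of its 3-methoxyphenyl group on that same atom: `COc1cccc([N:4]=[N+:2]=[N-:6])c1`. The enal, `C/[CH:9]=[CH:7]\C=O`, is common to both, with a methyl group on C9 and the aldehyde group on C7. Look at what must happen. Two bonds form, N4-C9 and N6-C7, and the azide and the carbon-carbon double bond end up in a ring of five atoms. The varied group sits on an atom that gains a bond.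

The forecaster reasoned that the 3-methoxyphenyl ring would be conjugated with the azide and that the bending azide would give up part of that conjugation. It thought that the ring would also draw some electron density from N4, and that the methoxy group would not offset this from the meta position. The forecaster argued that the trimethylsilyl group would push electron density onto the azide chain and would have no conjugation to sacrifice on bending. It expected the trimethylsilyl member to have the lower barrier, and it guessed how wide the gap would be.

Now the calculation: unless something else is named, barriers are counted from the separated molecules and given in electronic energy, in the gas phase, at ωB97M-V/def2-TZVP//B3LYP-D3(BJ)/def2-SVP. The blind forecast that the trimethylsilyl member would have the lower barrier does not hold: the barrier in electronic energy above the separated molecules at ωB97M-V/def2-TZVP//B3LYP-D3(BJ)/def2-SVP in the gas phase for the 3-methoxyphenyl member, 16.2 kcal/mol, is lower than that for the trimethylsilyl member, 18.9 kcal/mol. On the size of the gap, the blind forecast of 2.5 kcal/mol for the gap by which the trimethylsilyl member would lie below the other, both barriers taken in electronic energy above the separated molecules at ωB97M-V/def2-TZVP//B3LYP-D3(BJ)/def2-SVP in the gas phase, came out 5.2 kcal/mol too large. In the calculation, the barrier in electronic energy above the separated molecules at ωB97M-V/def2-TZVP//B3LYP-D3(BJ)/def2-SVP in the gas phase of the 3-methoxyphenyl member lies 2.7 kcal/mol below that of the trimethylsilyl member. The functional that gave the geometries yields its own pair of barriers: the barrier in electronic energy above the separated molecules at B3LYP-D3(BJ)/def2-SVP in the gas phase for the 3-methoxyphenyl member, 10.9 kcal/mol, is lower than that for the trimethylsilyl member, 13.8 kcal/mol.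

Now turn to the transition states, taking one bond at a time. The varied group stands on N4. The next bond to ask about is N4-C9. N4-C9 at the transition state of the trimethylsilyl member, 1.98 Å, is shorter than that bond at the transition state of the 3-methoxyphenyl member, 2.06 Å. The other new bond is N6-C7, at the terminal nitrogen of the azide. One definition comes in here: by bond order is meant the Wiberg bond order in the IAO basis, at B3LYP-D3(BJ)/def2-SVP. The two members are about the same in the N6-C7 distance and the mean share of their change in bond order that the two forming bonds have made, all at the transition state. Within each member the two distances can be set side by side: N6-C7 at the transition state of the trimethylsilyl member, 2.21 Å, is longer than N4-C9, 1.98 Å, and N6-C7 at the transition state of the 3-methoxyphenyl member, 2.18 Å, is longer than N4-C9, 2.06 Å.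

How evenly do the two new bonds change in each member? The synchronicity at the transition state of the 3-methoxyphenyl member, 0.93, is larger than that at the transition state of the trimethylsilyl member, 0.85. Where does each step end? The reaction energy in electronic energy between the separate, relaxed molecules of the two sides at ωB97M-V/def2-TZVP//B3LYP-D3(BJ)/def2-SVP in the gas phase for the trimethylsilyl member, -21.6 kcal/mol, is higher than that for the 3-methoxyphenyl member, -28.1 kcal/mol.

Does the N4-C9 distance at the transition state go along with the barrier here?

In this pair the lower barrier in electronic energy above the separated molecules at ωB97M-V/def2-TZVP//B3LYP-D3(BJ)/def2-SVP in the gas phase goes with the longer N4-C9 distance at the transition state.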